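The bonds to be made and broken are read from the labelled reaction `c1ccc([C:6]#[N+:3][N-:4][CH:9]=[CH2:5])nc1>>c1ccc([C:6]2=[N:3][N:4]=[CH:9][CH2:5]2)nc1`. The step drawn here, read from left to right, is a 1,5-electrocyclisation of an N-vinyl nitrile imine. One bond has to be made, C6-C5, and no connection between two atoms is broken. The reactant is an open chain attached to a pyridine ring. C6 stands on the ring carbon next to the ring nitrogen and is joined by a triple bond to N3, which bears a formal positive charge. N3 is bonded to N4, which bears a formal negative charge, and N4 is bonded to C9 of a vinyl group, whose far carbon, C5, is a methylene end. The product is a neutral five-membered ring of C6, N3, N4, C9 and C5, with the pyridine ring on C6. The new bond C6-C5 joins the two ends of the chain. C6-N3, a triple bond in the reactant, is a double bond in the product. N4-C9 rises to a double bond, and C9-C5 drops to a single bond. C6 carries no hydrogen, C9 carries one, and C5 carries two, as a ring methylene between C6 and C9 in the product. By reaction energy is meant the difference between the reactant and the product, each at its lowest located minimum; the geometries come from B3LYP-D3(BJ)/def2-SVP and stay the same at both levels; all energies are electronic energies in the gas phase. This step's reaction energy is -46.8 kcal/mol at M06-2X/def2-TZVP and -53.0 kcal/mol at ωB97M-V/def2-TZVP: the reaction energy shifts by -6.2 kcal/mol. For this class (133 counted steps), the median shift is -5.8 kcal/mol and eight of ten fall between -6.5 kcal/mol and -5.1 kcal/mol; among those counted, this step lies inside that span. As to a further step of the class, take 5.8 kcal/mol off its reaction energy at M06-2X/def2-TZVP to estimate the one at ωB97M-V/def2-TZVP, give or take 0.7 kcal/mol, that span's farthest reach from its median; such a margin covers the move from one level to the other and says nothing of the error left at the second. On this step: -46.8 kcal/mol less 5.8 kcal/mol gives -52.6 kcal/mol; the value computed at ωB97M-V/def2-TZVP is -53.0 kcal/mol; the difference, 0.4 kcal/mol, is inside the margin.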